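`CC[C:9](=[O:8])/[CH:2]=[C:3](/C)[O:4][C:7](=O)c1ccc(F)cc1`

Start with the left-hand structure and see what sits on the reacting atoms. C7 is a carbonyl carbon that carries a fluorophenyl ring and is joined to O4. O4 sits on C3, and C3 also bears a methyl group. C9 bears an ethyl group and is double-bonded to O8. C2, with its single hydrogen, links C3 and C9. You now have both oxygens in view, one at each end of that short chain.

Here is the step as drawn: `CC[C:9](=[O:8])/[CH:2]=[C:3](/C)[O:4][C:7](=O)c1ccc(F)cc1>>CC/[C:9]([O:8][C:7](=O)c1ccc(F)cc1)=[CH:2]/[C:3](C)=[O:4]`.

As drawn, from left to right, this step is a 1,5-shift of an acyl group between the two oxygens of an enol ester of a 1,3-dicarbonyl compound.

Read the bonds off the two sides. O8-C7 forms and O4-C7 breaks. The chain has to answer that change: C9-C2 rises to a double bond, C3-O4 rises to a double bond, O8-C9 drops to a single bond, and C2-C3 drops to a single bond.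

What would you expect from the structures alone? The forecaster reasoned that the two ends of the chain differed only by an ethyl versus a methyl group. It expected reactant and product to lie at nearly the same energy. The transition state should then sit midway between the two. The forecaster expected the two bond changes to run in concert. Such an exchange should pass in a single smooth stage. The forecaster reasoned that the cost would lie in pyramidalizing C7 and in losing part of the enol ester conjugation. It concluded that the step would go only on heating.

Now to the path, with two conventions to keep in mind. Bond orders are Wiberg bond orders in the IAO basis. Barriers are counted from the minimum at the reactant end of the path; unless something else is named they are given in electronic energy, in the gas phase, at B3LYP-D3(BJ)/def2-SVP.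

Keep your eye on the two bonds at C7, O8-C7 and O4-C7: at 50% of the stretch of the path in which the bonds change the electronic energy at B3LYP-D3(BJ)/def2-SVP in the gas phase is 15.5 kcal/mol above the minimum at the reactant end of the path, with O8-C7 at 1.74 Å (bond order 0.47), O4-C7 at 1.71 Å (0.51).

Where does the transition state lie? The transition state lies at 51% of the stretch of the path in which the bonds change. The blind forecast that the transition state would be central holds: judged by how far the bond changes have come, the transition state is central.

How high is the climb? The calculation gives a 15.5 kcal/mol barrier in electronic energy above the minimum at the reactant end of the path at B3LYP-D3(BJ)/def2-SVP in the gas phase. Right beside it stands a 16.5 kcal/mol barrier in electronic energy above the minimum at the reactant end of the path at ωB97M-V/def2-TZVP//B3LYP-D3(BJ)/def2-SVP in the gas phase. For the height of the climb, the blind forecast of 31.0 kcal/mol for the barrier in electronic energy above the minimum at the reactant end of the path at B3LYP-D3(BJ)/def2-SVP in the gas phase was 15.5 kcal/mol too high.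

Do the two bonds change as a pair or one by one? The blind forecast that the two bonds would change together along the path holds: along the path O4-C7 and O8-C7 change together. You can check this bond by bond: O8-C7 is half changed at 52% of the stretch of the path in which the bonds change, and O4-C7 is half changed at 51% of that stretch.

Next, the shape of the whole profile: the blind forecast that the path would run in one stage holds: the path runs in one stage.

Now look once more at O8-C7 and O4-C7 on the far side of the saddle: at 100% of the stretch of the path in which the bonds change the electronic energy at B3LYP-D3(BJ)/def2-SVP in the gas phase is 4.2 kcal/mol above the minimum at the reactant end of the path, with O8-C7 at 1.41 Å (bond order 0.91), O4-C7 at 2.36 Å (0.06).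

At 100% of that stretch the path is not yet at its end: the energy there lies 3.7 kcal/mol above the minimum at the product end of the path.

The step has a reaction energy of 0.5 kcal/mol in electronic energy between the minima at the two ends of the path at B3LYP-D3(BJ)/def2-SVP in the gas phase.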